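A forecaster handed only the drawing would look first at its two reactive ends: a chain of three nitrogens on a sulfonyl group, and a carbon-carbon triple bond between a methyl-bearing carbon and an isopropyl-bearing carbon. The reaction as drawn runs `CS(=O)(=O)[N:9]=[N+:1]=[N-:2].CC(C)[C:7]#[C:5]C>>CC(C)[c:7]1[n:2][n:1][n:9](S(C)(=O)=O)[c:5]1C`. As drawn, from left to right, this step is a 1,3-dipolar cycloaddition of an azide to an alkyne. Partner A is `CS(=O)(=O)[N:9]=[N+:1]=[N-:2]`, which bears N1, N2 and N9, and partner B is `C[C:5]#[C:7]C(C)C`, which bears C5 and C7. In the drawing the new bonds are N9-C5 and N2-C7. The sulfonyl group stays on N9, the isopropyl group stays on C7 and the methyl group stays on C5. The ring of the drawn product holds five atoms, three nitrogens and two carbons.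

From these structures one would expect the sulfonyl group on N9 to make partner A a far better electrophilic partner than an alkyl or aryl azide. The forecaster reasoned that the most electrophilic site should be the terminal nitrogen N2. The forecaster argued that the alkyl groups alone should leave the carbons of partner B nucleophilic. It reasoned that C7, with the more branched alkyl group, should donate density most readily. On that reasoning N2-C7 should be the shorter of the two forming bonds at the transition state. The forecaster thought that the reduced lone-pair character of N9 should hold N9-C5 back, and that this bond should be the longer one. It guessed a definite length for each. The barrier was thought to depend on two opposing influences. The forecaster assumed that the sulfonyl group should lower it appreciably against a plain alkyl azide, and that the internal and branched partner B should keep the reaction from being easy. The forecaster concluded with a single figure for the barrier above the preformed complex. The forecaster pictured a central transition state with both forming bonds still long.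

What follows comes from the calculation alone, taken in the order in which the questions arise from the structures. The overall course of the step is the natural starting point. The path runs in one stage. The saddle point itself is the next thing to inspect, and its optimised structure has N2-C7 at 2.11 Å at the transition state. The forecast of 2.15 Å for N2-C7 was 0.04 Å too long, which counts as a hit. At the opposite end of partner A the structure has N9-C5 at 2.32 Å. The forecast of 2.35 Å for N9-C5 was 0.03 Å too long, which counts as a hit. Set side by side, N9-C5 at the transition state, 2.32 Å, is longer than N2-C7, 2.11 Å. These distances can be read against the finished ring, which has N2-C7 at 1.37 Å at the product end of the path and N9-C5 at 1.37 Å.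

The bond orders are of Wiberg's kind, in the IAO basis and the charges are IAO charges, at B3LYP-D3(BJ)/def2-SVP. The transition state then shows an N2-C7 bond order of 0.32 at the transition state and an N9-C5 bond order of 0.21. The same analysis gives an N1-N2 bond order of 2.13 and a C5-C7 bond order of 2.46. Expressed as progress, N2-C7 stands at 24% of its change in bond order, and N9-C5 stands at 17% of its change in bond order. On average the two forming bonds stand at 21% of their change in bond order. The blind forecast that the transition state would be central does not hold: this is an early transition state.

The movement of charge between the two molecules can be stated as well: partner A has taken up 0.14 e of charge at the transition state, and partner B has given up 0.14 e of charge at the transition state.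

Energies need a stated convention, and here it is this: the setting, unless another is named: electronic energy, M06-2X/def2-TZVP//B3LYP-D3(BJ)/def2-SVP, the gas phase, with a barrier measured from the complex of the two partners. Bringing each molecule to its saddle-point shape carries a cost, and the electronic distortion energy of partner A at B3LYP-D3(BJ)/def2-SVP in the gas phase, 23.2 kcal/mol, is larger than that of partner B, 8.8 kcal/mol. Against that cost stands an electronic interaction energy of -19.5 kcal/mol between the two distorted partners at the transition state at B3LYP-D3(BJ)/def2-SVP in the gas phase. For the whole step the calculation reports a -54.3 kcal/mol reaction energy in electronic energy between the minima at the two ends of the path at M06-2X/def2-TZVP//B3LYP-D3(BJ)/def2-SVP in the gas phase. The height of the pass is the last question. Level after level on the same structures (the saddle point and the minima on both sides, from B3LYP-D3(BJ)/def2-SVP), the barrier in electronic energy above the complex of the two partners in the gas phase reads 22.7 kcal/mol at B3LYP-D3(BJ)/def2-SVP, 22.0 kcal/mol at PBE0-D3(BJ)/def2-SVP, 25.4 kcal/mol at ωB97X-D/def2-SVP, 25.8 kcal/mol at ωB97X-D/def2-TZVP and 28.1 kcal/mol at M06-2X/def2-TZVP. The blind forecast of 24.0 kcal/mol for the barrier in electronic energy above the complex of the two partners at M06-2X/def2-TZVP//B3LYP-D3(BJ)/def2-SVP in the gas phase was 4.1 kcal/mol too low.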